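The ring of atoms in which the bonds change is the first thing to find in this reaction: `C/[N:1]=[N+:8](\C)[N-:9]c1cc(F)cc(F)c1.[CH:6]#[CH:4]>>C[N:1]1[N:8](C)[N:9](c2cc(F)cc(F)c2)[CH:4]=[CH:6]1`. At the transition state the reacting atoms form a ring of five: N1, N8 and N9 from the nitrogen chain, C4 and C6 from the alkyne.

Take the chain atom by atom. N1 carries a methyl group and is drawn with a double bond to N8. N8 carries the second methyl group and the formal plus charge. N9 carries the formal minus charge and the aryl group, a benzene ring with two fluorines, each meta to the carbon bonded to N9. So the three nitrogens make an open chain with a pair of opposite charges in it, and its two ends are N1 and N9.

The other molecule is acetylene: two carbons, C6 and C4, joined by a triple bond, with one hydrogen on each. Nothing tells these two carbons apart as drawn, so the labels alone say which goes where. N1-C6 forms and N9-C4 forms, and these two new bonds join the molecules at both ends of the chain. N1-N8 drops to a single bond, and C6-C4 goes from a triple to a double bond. N8-N9 is drawn as a single bond on both sides.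

In the product as drawn, the three nitrogens and the two carbons make a five-membered ring. Both formal charges are gone, each nitrogen has three single bonds, and C6-C4 is the only double bond in that ring.

What does it take to close this ring? Energies are electronic, at B3LYP-D3(BJ)/def2-SVP; the barrier is counted from the complex of the two partners; each number in a solvent rests on single points at the gas-phase geometries and is set against the gas phase; 0.5 kcal/mol or less counts as about the same. For closing it, the calculation gives a barrier of 17.3 kcal/mol in the gas phase. With the conductor-like model, acetonitrile raises the barrier by 1.2 kcal/mol; toluene raises it by 0.6 kcal/mol. With SMD, acetonitrile raises the barrier by 0.8 kcal/mol; toluene raises it by 0.1 kcal/mol: the second counts as about the same as in the gas phase. For each solvent the two continuum models, the conductor-like one and SMD, give barriers within 0.5 kcal/mol of each other. The methyl groups on N1 and N8 and the aryl group on N9 stay on their nitrogens throughout the step. By charge is meant the IAO charge. The labelled atoms are the three nitrogens N1, N8 and N9 and the two carbons C4 and C6: N1-C6 and N9-C4 form, N1-N8 drops to a single bond, and C6-C4 goes from a triple to a double bond. Signs aside, the labelled atoms bear 0.25 e less charge at the transition state than at the reactant end of the path. Of every 100 steps computed alike whose labelled atoms bear over 0.10 e less charge, signs aside, at the transition state, acetonitrile in the conductor-like model lowers the barrier in 31, leaves it about the same in 35 and raises it in 34: this step is one of the 34 with the higher barrier; in SMD acetonitrile raises this step's barrier.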